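`C/[CH:1]=[C:4](\N)[N:3]=[C:5]=[O:2]`

The starting structure `C/[CH:1]=[C:4](\N)[N:3]=[C:5]=O` carries, read along its chain, a methyl group on C1, a double bond from C1 to C4, an amino group on C4, and an isocyanate unit attached to C4 through N3. Within that unit N3 is doubly bonded to C5, and C5 is doubly bonded to the terminal oxygen, labelled O2 where it takes part. C1 also bears one hydrogen. Two ring closures from this one molecule are considered here, and both use C1 as one terminus.

On path 2 the new bond is C1-C5. The drawn product `C[CH:1]1[C:5](=O)[N:3]=[C:4]1N` is a four-membered ring made of C1, C4, N3 and C5, with the carbonyl oxygen left outside the ring. In the drawing C4-C1 drops to a single bond, C4-N3 rises to a double bond, and N3-C5 drops to a single bond. The whole change reads `C/[CH:1]=[C:4](\N)[N:3]=[C:5]=O>>C[CH:1]1[C:5](=O)[N:3]=[C:4]1N`. The reacting atoms form a ring of four atoms at the transition state.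

On path 1 the new bond is C1-O2. The oxygen enters the ring, and the drawn product `C[CH:1]1[O:2][C-:5]=[N+:3]=[C:4]1N` is a five-membered ring with a formal negative charge on C5 and a formal positive charge on N3. Here C5-O2 drops to a single bond, C4-C1 drops to a single bond, and C4-N3 rises to a double bond. At the transition state the reacting atoms form a ring of five atoms.

From the structures alone, the forecaster reasoned that C1 would be the nucleophilic end of the chain, pushed by the amino group on the neighbouring carbon. The forecaster argued that closing the small ring on path 2 should be penalised by the ring size and by a twisted closing motion awkward for a short chain. For path 1 it expected a flat, well aligned closure to a relaxed ring. The forecaster thought that the unusual charged product would be steadied by the flanking oxygen and nitrogen and by the amino group. It reasoned that oxygen would be the poorer partner for C1, but that this would not overturn the ring-size advantage. The forecaster expected that path 1 would have the lower barrier by a definite margin.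

For the energies, the level is ωB97M-V/def2-TZVP//B3LYP-D3(BJ)/def2-SVP in the gas phase and the energies are given in electronic energy, unless something else is named; a barrier is counted from the minimum at the reactant end of the path. On the order of the two barriers: the blind forecast that path 1 would have the lower barrier does not hold: the barrier in electronic energy above the minimum at the reactant end of the path at ωB97M-V/def2-TZVP//B3LYP-D3(BJ)/def2-SVP in the gas phase on path 1, 63.3 kcal/mol, is higher than that on path 2, 25.5 kcal/mol. As for the size of the separation, the blind forecast of 8.0 kcal/mol for the gap by which path 1 would lie below the other, both barriers taken in electronic energy above the minimum at the reactant end of the path at ωB97M-V/def2-TZVP//B3LYP-D3(BJ)/def2-SVP in the gas phase, came out 45.8 kcal/mol too large.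

Stated directly from the calculation, the barrier in electronic energy above the minimum at the reactant end of the path at ωB97M-V/def2-TZVP//B3LYP-D3(BJ)/def2-SVP in the gas phase of path 2 lies 37.8 kcal/mol below that of path 1. Accordingly, path 2 is favoured over path 1, of the paths computed.

The two ends of each path can be compared as well: the reaction energy in electronic energy between the minima at the two ends of the path at ωB97M-V/def2-TZVP//B3LYP-D3(BJ)/def2-SVP in the gas phase on path 1, 36.7 kcal/mol, is higher than that on path 2, 1.0 kcal/mol. Regarding the place of the saddle points along their paths, the transition state is central in both paths.

The atoms that join can also be examined at the saddle points; bond orders are Wiberg bond orders in the IAO basis and charges are IAO charges, at B3LYP-D3(BJ)/def2-SVP. The closure on path 2 brings together C1 with a charge of -0.31 e at the transition state of path 2 and C5 with a charge of 0.48 e. The closure on path 1 brings together C1 with a charge of -0.17 e at the transition state of path 1 and O2 with a charge of -0.27 e.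

Both barriers are also available at the level of the geometries. The optimised structures yield a 28.3 kcal/mol barrier in electronic energy above the minimum at the reactant end of the path at B3LYP-D3(BJ)/def2-SVP in the gas phase on path 2. The corresponding value for the other closure is a 59.9 kcal/mol barrier in electronic energy above the minimum at the reactant end of the path at B3LYP-D3(BJ)/def2-SVP in the gas phase on path 1.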